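The groups on and next to the reacting atoms can be read from the drawing of the step: `O=[C:6]1[C@@H:5]2[C:4](c3ccccc3)=[CH:10][C@H:1]([O:8]1)[C:11](CO)=[CH:2]2>>O=[C:6]=[O:8].OC[c:11]1[cH:1][cH:10][c:4](-c2ccccc2)[cH:5][cH:2]1`. As drawn, from left to right, this step is a retro-Diels-Alder loss of carbon dioxide from the bicyclic adduct of a 2-pyrone and an alkyne. The reactant is a bridged lactone in which the bridgehead carbons C1 and C5 are linked by three two-atom bridges: the ester unit O8-C6, the alkene C4-C10 and the alkene C2-C11. C1 carries a hydrogen and the ring oxygen O8, while C5 carries a hydrogen and the carbonyl carbon C6. Next to C5 stands C4, which bears a phenyl group; next to C1 stands C11, which bears a hydroxymethyl group. C10 and C2 each carry one hydrogen. The two alkene bridges and the bridgeheads make up a six-membered carbocycle, in which C4 and C11 lie across the ring from each other. Two bonds break, one at each bridgehead: C5-C6 and C1-O8. These are the two links that tie the lactone bridge to the carbocycle. C6 departs with both of its oxygens as carbon dioxide, in which O8-C6 rises to a double bond. The new feature of the second product is a benzene ring: C5-C4, C5-C2, C10-C1 and C1-C11 gain double-bond character, and the alkene bonds C4-C10 and C2-C11 become bonds of that ring. C1 and C5 now each bear a single hydrogen, and the phenyl and hydroxymethyl groups stand para to each other. On geometries from B3LYP-D3(BJ)/def2-SVP throughout: electronic energies in the gas phase, with barriers from the reactant at its lowest located minimum. From B3LYP/def2-SVP to B3LYP-D3(BJ)/def2-SVP this step's barrier goes from 14.9 kcal/mol to 14.3 kcal/mol: by -0.6 kcal/mol. In its class, 357 steps computed alike, the same change comes to -0.4 kcal/mol in the median and to between -0.7 kcal/mol and -0.1 kcal/mol in eight of ten: this step lies inside that span. The barrier at B3LYP-D3(BJ)/def2-SVP of a next step computed alike is estimated by its barrier at B3LYP/def2-SVP with the class's median added, give or take 0.3 kcal/mol: in the class itself that held for eight of ten or more of the steps. If nothing is added, this step's barrier at B3LYP/def2-SVP is 0.6 kcal/mol off the one at B3LYP-D3(BJ)/def2-SVP; the sum with the median, 14.5 kcal/mol, is 0.2 kcal/mol off, within the allowance. This step belongs to the 357 steps counted.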